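One bond has to be made and one has to be broken in `C=[C:7]1C[CH:5]=[C:1](O)[NH:4]1>>[H]/[N:4]=[C:1](\O)[C@H:5]1C[C:7]1=C`. C7-C5 forms. N4-C7 breaks. What is called its class here: steps of two public data sets, computed anew, whose bonds form, break and change in order between the same elements and in the same pattern as this one's. The reactant, `C=[C:7]1C[CH:5]=[C:1](O)[NH:4]1`, is a neutral five-membered ring that runs from N4 to C1, from C1 to C5, from C5 to a methylene carbon, from that methylene carbon to C7, and from C7 back to N4. C1 carries a hydroxyl group and is joined to C5 by a carbon-carbon double bond. C5 bears one hydrogen. N4 bears one hydrogen and is singly bonded to both C1 and C7, so the ring nitrogen stands between the hydroxyl-bearing carbon and the carbon with the exocyclic group. That exocyclic group on C7 is a methylene group, attached through a second carbon-carbon double bond. Two further bonds change in the same step: N4-C1 rises to a double bond, and C1-C5 drops to a single bond. The reacting atoms are therefore C7, C5, C1 and N4, and at the saddle point they form a ring of four atoms. The hydroxyl group on C1, the exocyclic methylene group on C7 and the ring methylene carbon stand outside that set. The product, `[H]/[N:4]=[C:1](\O)[C@H:5]1C[C:7]1=C`, is also neutral, and its new feature is a three-membered carbon ring made of C5, C7 and the methylene carbon. C7 keeps its exocyclic methylene group in that ring. C5 now bears one hydrogen and the side chain through C1, and C1 bears the hydroxyl group and the doubly bonded N4, which carries its hydrogen. Both barriers are electronic energies in the gas phase, counted from the minimum at the reactant end of the path, on geometries from B3LYP-D3(BJ)/def2-SVP. At M06-2X/def2-TZVP this step's barrier is 78.7 kcal/mol, at ωB97M-V/def2-TZVP 78.0 kcal/mol: a move by -0.7 kcal/mol. Eight of ten of the 196 steps of its class computed alike show a move between -2.2 kcal/mol and 0.0 kcal/mol, with a median of -1.6 kcal/mol: this step lies inside that span. A next step of this class computed alike: its barrier at M06-2X/def2-TZVP plus the class's median, give or take 1.6 kcal/mol, is what to expect at ωB97M-V/def2-TZVP: it held in eight of ten or more of these steps. On this step itself 78.7 kcal/mol with the median added gives 77.1 kcal/mol, 0.9 kcal/mol from the 78.0 kcal/mol at ωB97M-V/def2-TZVP: within that allowance; without the median added the miss is 0.7 kcal/mol; this step is one of the 196 steps counted.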